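The bonds to make and break can be read straight off the drawing: `CC/[CH:1]=[N+:4](/C)[CH2-:8].C/[CH:6]=[CH:7]/C>>CC[C@H:1]1[N:4](C)[CH2:8][C@@H:7](C)[C@@H:6]1C`. C1-C6 and C8-C7 are the two new bonds, both carbon to carbon. Nothing breaks outright: C1-N4 drops to a single bond and C6-C7 drops to a single bond. C1 carries the ethyl group, N4 carries a methyl group and the formal plus charge, and C8 is the methylene end with the formal minus charge. C6 and C7 each carry a methyl group. C1 ends up joined to C6 and C8 to C7, so a ring of five atoms closes through N4 in the product `CC[C@@H]1[C@@H](C)[C@H](C)CN1C`.

The step drawn here, read from left to right, is a 1,3-dipolar cycloaddition of an azomethine ylide to an alkene.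

The saddle point and the minima on both sides were optimised at B3LYP-D3(BJ)/def2-SVP in the gas phase. The other levels that come up here are single points on those structures. How high is the barrier at the level that found them? What do the other levels give for this step, and how large is the shift at each one?

First, the ground rules: the level is B3LYP-D3(BJ)/def2-SVP in the gas phase, the energies are given in electronic energy and a barrier is counted from the separated molecules, unless something else is named. Starting from the two molecules apart, the calculation puts this step at a 1.3 kcal/mol barrier in electronic energy above the separated molecules at B3LYP-D3(BJ)/def2-SVP in the gas phase. The same step also shows a 6.0 kcal/mol barrier in electronic energy above the complex of the two partners at B3LYP-D3(BJ)/def2-SVP in the gas phase. Counted from the complex of the two partners the barrier in electronic energy at B3LYP-D3(BJ)/def2-SVP in the gas phase is 4.7 kcal/mol higher than counted from the separated molecules. The depth of the complex is no sharp number here: in a double-zeta basis close partners borrow each other's basis functions, and that lowers both the complex and the transition state by a few kcal/mol against the separated molecules.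

Now the two single points on the same structures. The first of them gives a 3.4 kcal/mol barrier in electronic energy above the separated molecules at M06-2X/6-311+G(d,p)//B3LYP-D3(BJ)/def2-SVP in the gas phase. The second comes out at a 2.7 kcal/mol barrier in electronic energy above the separated molecules at ωB97X-D/def2-SVP//B3LYP-D3(BJ)/def2-SVP in the gas phase.

What about the far end of the path, the ring product against the two starting molecules? For the whole step, the optimisation level has a -65.9 kcal/mol reaction energy in electronic energy between the separate, relaxed molecules of the two sides at B3LYP-D3(BJ)/def2-SVP in the gas phase. The first single point has a -68.6 kcal/mol reaction energy in electronic energy between the separate, relaxed molecules of the two sides at M06-2X/6-311+G(d,p)//B3LYP-D3(BJ)/def2-SVP in the gas phase. The second has a -76.2 kcal/mol reaction energy in electronic energy between the separate, relaxed molecules of the two sides at ωB97X-D/def2-SVP//B3LYP-D3(BJ)/def2-SVP in the gas phase.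

Back at the saddle point, a practical chemist wants the size of each shift in the barrier, taken in the same order. For the first single point, in electronic energy in the gas phase, the change from B3LYP-D3(BJ)/def2-SVP to M06-2X/6-311+G(d,p)//B3LYP-D3(BJ)/def2-SVP raises the barrier, counted from the separated molecules, by 2.1 kcal/mol. For the second, in electronic energy in the gas phase, the change from B3LYP-D3(BJ)/def2-SVP to ωB97X-D/def2-SVP//B3LYP-D3(BJ)/def2-SVP raises the barrier, counted from the separated molecules, by 1.4 kcal/mol.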